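The forecaster's first thought went to the ring on the left of this drawing: `[cH:4]1[cH:11][n:7][n:3][cH:2][n:8]1.CC(C)(C)OC(=O)[CH:9]=[CH2:10]>>CC(C)(C)OC(=O)[C@H:9]1[C@@H:2]2[N:3]=[N:7][C@@H:11]([CH:4]=[N:8]2)[CH2:10]1`.

As drawn, from left to right, this step is a Diels-Alder reaction of an azine with an alkene.

Partner A is `[cH:4]1[cH:11][n:7][n:3][cH:2][n:8]1`, which bears C2, N3, C4, N7, N8 and C11, and partner B is `[CH2:10]=[CH:9]C(=O)OC(C)(C)C`, which bears C9 and C10.

I read the drawing before I reason. The ring of partner A has six atoms. Three of them are nitrogens: N3, N7 and N8. N3 and N7 sit side by side. C2 sits between N3 and N8. C11 sits between N7 and C4. So C2 and C11 stand opposite each other across the ring. In partner B, C9 bears the ester group and C10 is the methylene end. Two bonds form: C11-C10 and C2-C9. C10-C9 drops to a single bond. N7-N3 rises to a double bond, and so does C4-N8. That much is settled by the drawing alone.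

Now the forecaster's reasoning, step by step. The forecaster reasoned that a ring with three nitrogens would be electron-poor. It thought such a ring would want an electron-rich partner. The forecaster judged that the C9-C10 double bond would be electron-poor too, because of its ester group. Neither frontier pairing should be strong. The forecaster also reasoned that the ring would have to give up its aromatic character. It expected a barrier above that of a well-matched pair, counted from the complex of the two partners.

Next came the two new bonds. The forecaster mistook C2, sitting between two nitrogens, for the most electrophilic ring carbon, which in this triazine is C4. It reasoned that the ester group would hinder C9. The forecaster expected C10, the unsubstituted end, to approach more easily. It expected C11-C10 to be the shorter of the two at the transition state. It expected C2-C9 to be the longer. The forecaster concluded that the transition state should be central.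

Now I turn to the calculation, and I start with the saddle point itself. The optimised structure has a single imaginary frequency of 501i cm-1. The path has a single stage.

I take one new bond at a time. The saddle point has a C11-C10 distance of 2.06 Å at the transition state. The forecast of 2.18 Å for C11-C10 was 0.12 Å too long, which counts as a hit.

On to the partner bond. Here the optimised structure has a C2-C9 distance of 2.18 Å. The forecast of 2.38 Å for C2-C9 was 0.20 Å too long.

For scale, I want the finished bonds as well. The calculation has a C11-C10 distance of 1.56 Å at the product end of the path and a C2-C9 distance of 1.57 Å.

Lengths alone leave me short of the full view, so I go to bond orders. By bond order is meant the Wiberg bond order in the IAO basis, by charge the IAO charge, at B3LYP-D3(BJ)/def2-SVP. The new bonds stand at a C11-C10 bond order of 0.45 at the transition state and a C2-C9 bond order of 0.36. Around N3 and N7, the saddle point has an N7-N3 bond order of 1.65, a C11-N7 bond order of 1.20 and an N3-C2 bond order of 1.21. Around N8, I read a C4-N8 bond order of 1.62 and a C2-N8 bond order of 1.26. The old double bond of partner B shows a C10-C9 bond order of 1.43.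

How far along is the step at this point? C11-C10 has covered 47% of the way to its product bond order. Likewise, C2-C9 has covered 39% of the way to its product bond order. On average the two forming bonds stand at 43% of their change in bond order. The blind forecast that the transition state would be central holds: the transition state is central.

Only now do I need energies. What follows is electronic energy at ωB97M-V/def2-TZVP on geometries from B3LYP-D3(BJ)/def2-SVP in the gas phase wherever nothing else is named, with each barrier counted from the complex of the two partners.

I begin with the cost of reshaping the partners. The electronic distortion energy of partner A at B3LYP-D3(BJ)/def2-SVP in the gas phase, 23.6 kcal/mol, is larger than that of partner B, 10.4 kcal/mol. Against that cost stands an electronic interaction energy of -21.9 kcal/mol between the two distorted partners at the transition state at B3LYP-D3(BJ)/def2-SVP in the gas phase.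

Next I take the whole step from end to end. The calculation has a reaction energy in electronic energy between the minima at the two ends of the path at ωB97M-V/def2-TZVP//B3LYP-D3(BJ)/def2-SVP in the gas phase that comes to -13.8 kcal/mol.

Last comes the height of the saddle point. The barrier in electronic energy above the complex of the two partners in the gas phase, always with the saddle point and the minima on both sides as optimised at B3LYP-D3(BJ)/def2-SVP, comes to 20.8 kcal/mol at B3LYP-D3(BJ)/def2-SVP, 21.0 kcal/mol at M06-2X/6-311+G(d,p), 17.6 kcal/mol at PBE0-D3(BJ)/def2-TZVP, 24.2 kcal/mol at ωB97X-D/6-311+G(d,p) and 22.6 kcal/mol at ωB97M-V/def2-TZVP. The blind forecast of 24.0 kcal/mol for the barrier in electronic energy above the complex of the two partners at ωB97M-V/def2-TZVP//B3LYP-D3(BJ)/def2-SVP in the gas phase was 1.4 kcal/mol too high, which counts as a hit.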